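In `O=C1CC[N+:1](=[CH2:3])[N-:2]1.C[C:9]#[C:8]C1OCCO1>>C[C:9]1=[C:8](C2OCCO2)[N:2]2C(=O)CC[N:1]2[CH2:3]1` two bonds form, C3-C9 and N2-C8. In the same step C3-N1 drops to a single bond, and C9-C8, a triple bond in `C[C:9]#[C:8]C1OCCO1`, is a double bond in `C[C:9]1=[C:8](C2OCCO2)[N:2]2C(=O)CC[N:1]2[CH2:3]1`. Every pair of atoms bonded in the two reactants stays bonded in the product. In `[CH2:3]=[N+:1]1CCC(=O)[N-:2]1` a five-membered ring holds N1 and N2, which are bonded to each other; N1 carries the methylene end C3 and a positive formal charge, and N2 carries a negative formal charge and stands next to the ring carbonyl. In the alkyne, C9 bears a methyl group and C8 bears a five-membered ring with two oxygens. The two new bonds close a second five-membered ring of N1, N2, C8, C9 and C3. As drawn, from left to right, this step is a 1,3-dipolar cycloaddition of an azomethine imine to an alkyne.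

The saddle point and the minima on both sides were optimised at B3LYP-D3(BJ)/def2-SVP, and every other level here is a single point on those structures. How high is the barrier of this step at each level? And what separates each value from the value at the geometry's own level? The setting, unless another is named: electronic energy, B3LYP-D3(BJ)/def2-SVP, the gas phase, with a barrier measured from the complex of the two partners.

The shifts come before the barriers. At B3LYP-D3(BJ)/def2-SVP, in electronic energy, the D3(BJ) dispersion term lowers the barrier, counted from the complex of the two partners, by 3.2 kcal/mol. The next two levels carry one name and two basis sets. Set against B3LYP-D3(BJ)/def2-SVP, PBE0-D3(BJ)/def2-SVP//B3LYP-D3(BJ)/def2-SVP lowers the barrier, counted from the complex of the two partners, by 2.0 kcal/mol; both barriers are in electronic energy in the gas phase. Set against B3LYP-D3(BJ)/def2-SVP, PBE0-D3(BJ)/def2-TZVP//B3LYP-D3(BJ)/def2-SVP moves the barrier, counted from the complex of the two partners, by 0.6 kcal/mol: the two values count as about the same; both barriers are in electronic energy in the gas phase. The last two levels differ in name and share a basis set. Set against B3LYP-D3(BJ)/def2-SVP, M06-2X/def2-TZVP//B3LYP-D3(BJ)/def2-SVP raises the barrier, counted from the complex of the two partners, by 3.6 kcal/mol; both barriers are in electronic energy in the gas phase. Set against B3LYP-D3(BJ)/def2-SVP, ωB97M-V/def2-TZVP//B3LYP-D3(BJ)/def2-SVP raises the barrier, counted from the complex of the two partners, by 2.4 kcal/mol; both barriers are in electronic energy in the gas phase.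

Now the barriers themselves, in the same order of levels. The step has a 15.8 kcal/mol barrier above the complex of the two partners, in electronic energy at B3LYP-D3(BJ)/def2-SVP in the gas phase. Leaving out the dispersion term gives a 19.0 kcal/mol barrier above the complex of the two partners, in electronic energy at B3LYP/def2-SVP//B3LYP-D3(BJ)/def2-SVP in the gas phase. The next pair of levels opens with a 13.8 kcal/mol barrier above the complex of the two partners, in electronic energy at PBE0-D3(BJ)/def2-SVP//B3LYP-D3(BJ)/def2-SVP in the gas phase. Its second member shows a 15.2 kcal/mol barrier above the complex of the two partners, in electronic energy at PBE0-D3(BJ)/def2-TZVP//B3LYP-D3(BJ)/def2-SVP in the gas phase. The last pair opens with a 19.4 kcal/mol barrier above the complex of the two partners, in electronic energy at M06-2X/def2-TZVP//B3LYP-D3(BJ)/def2-SVP in the gas phase. Its second member shows an 18.2 kcal/mol barrier above the complex of the two partners, in electronic energy at ωB97M-V/def2-TZVP//B3LYP-D3(BJ)/def2-SVP in the gas phase.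

One question remains: what separates the two ends of the path at these same levels? The geometry's own level comes with a -49.5 kcal/mol reaction energy between the minima at the two ends of the path, in electronic energy at B3LYP-D3(BJ)/def2-SVP in the gas phase. Leaving out the dispersion term gives a -46.9 kcal/mol reaction energy between the minima at the two ends of the path, in electronic energy at B3LYP/def2-SVP//B3LYP-D3(BJ)/def2-SVP in the gas phase. The next pair opens with a -59.3 kcal/mol reaction energy between the minima at the two ends of the path, in electronic energy at PBE0-D3(BJ)/def2-SVP//B3LYP-D3(BJ)/def2-SVP in the gas phase. Its second member shows a -52.8 kcal/mol reaction energy between the minima at the two ends of the path, in electronic energy at PBE0-D3(BJ)/def2-TZVP//B3LYP-D3(BJ)/def2-SVP in the gas phase. The last pair opens with a -45.6 kcal/mol reaction energy between the minima at the two ends of the path, in electronic energy at M06-2X/def2-TZVP//B3LYP-D3(BJ)/def2-SVP in the gas phase. Its second member shows a -49.1 kcal/mol reaction energy between the minima at the two ends of the path, in electronic energy at ωB97M-V/def2-TZVP//B3LYP-D3(BJ)/def2-SVP in the gas phase.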